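Question: how high is the barrier when `CC[C:6]1=[CH:2][CH:8]=[CH:4]C1` adds to `C[CH:1]=[O:5]` to give `CC[C@@]12C=C[C@@H](C1)[C@@H](C)O2`, and what does that figure depend on?

Start from the drawn structures. The ring of the first molecule has five atoms, and its two double bonds run over C6, C2, C8 and C4. C6 carries an ethyl group, while C4 carries only hydrogen. In the second molecule C1 is doubly bonded to O5 and bears a methyl group. C4-C1 forms and C6-O5 forms in the same step. C8-C2 rises to a double bond, whereas C4-C8, C2-C6 and C1-O5 each drop to a single bond. At the transition state the reacting atoms make a ring of six, in the exo shape.

The forecaster reasoned that the ethyl group on C6 would help that terminus carry positive character. It also expected the methyl group on C1 to make the carbonyl partner a poorer acceptor, so the climb should exceed that of an unsubstituted carbonyl partner. For the reaction energy, the forecaster argued that giving up a carbon-oxygen double bond would pay back less than giving up a carbon-carbon one, and that the bridged product would keep the release limited.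

An energy now needs its convention: unless something else is named, an energy here is an electronic energy at ωB97M-V/def2-TZVP on geometries from B3LYP-D3(BJ)/def2-SVP in the gas phase, and a barrier is counted from the separated molecules. For the saddle point the calculation gives a 19.8 kcal/mol barrier in electronic energy above the separated molecules at ωB97M-V/def2-TZVP//B3LYP-D3(BJ)/def2-SVP in the gas phase. On the climb, the blind forecast of 22.0 kcal/mol for the barrier in electronic energy above the separated molecules at ωB97M-V/def2-TZVP//B3LYP-D3(BJ)/def2-SVP in the gas phase lies 2.2 kcal/mol over the calculated value. Across the whole step stands a -13.1 kcal/mol reaction energy in electronic energy between the separate, relaxed molecules of the two sides at ωB97M-V/def2-TZVP//B3LYP-D3(BJ)/def2-SVP in the gas phase. The blind forecast of -13.0 kcal/mol for the reaction energy in electronic energy between the separate, relaxed molecules of the two sides at ωB97M-V/def2-TZVP//B3LYP-D3(BJ)/def2-SVP in the gas phase lies 0.1 kcal/mol over the calculated value and counts as a hit.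

Next, the starting point of the count. The two partners can meet in a complex, and from there the same saddle point shows a 24.8 kcal/mol barrier in electronic energy above the complex of the two partners at ωB97M-V/def2-TZVP//B3LYP-D3(BJ)/def2-SVP in the gas phase.

Then the level of theory: keeping the structures of the saddle point and of the minima on both sides as B3LYP-D3(BJ)/def2-SVP gave them, the barrier in electronic energy above the separated molecules in the gas phase is 16.3 kcal/mol at B3LYP-D3(BJ)/def2-SVP, 19.4 kcal/mol at M06-2X/6-311+G(d,p), 19.1 kcal/mol at ωB97X-D/def2-SVP and 19.8 kcal/mol at ωB97M-V/def2-TZVP. As shifts, set against B3LYP-D3(BJ)/def2-SVP, M06-2X/6-311+G(d,p)//B3LYP-D3(BJ)/def2-SVP raises the barrier, counted from the separated molecules, by 3.1 kcal/mol, both in electronic energy in the gas phase. Likewise, set against B3LYP-D3(BJ)/def2-SVP, ωB97X-D/def2-SVP//B3LYP-D3(BJ)/def2-SVP raises the barrier, counted from the separated molecules, by 2.7 kcal/mol, both in electronic energy in the gas phase.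

The medium comes at the end. For toluene, going from the gas phase to a conductor-like polarizable continuum model of toluene at B3LYP-D3(BJ)/def2-SVP, in electronic energy, moves the barrier, counted from the separated molecules, by 0.5 kcal/mol, which counts as about the same, and going from the gas phase to the SMD (solvation model based on density) continuum model of toluene at B3LYP-D3(BJ)/def2-SVP, in electronic energy, raises the barrier, counted from the separated molecules, by 1.7 kcal/mol. For acetonitrile, going from the gas phase to a conductor-like polarizable continuum model of acetonitrile at B3LYP-D3(BJ)/def2-SVP, in electronic energy, moves the barrier, counted from the separated molecules, by 0.9 kcal/mol, which counts as about the same, and going from the gas phase to the SMD (solvation model based on density) continuum model of acetonitrile at B3LYP-D3(BJ)/def2-SVP, in electronic energy, raises the barrier, counted from the separated molecules, by 1.9 kcal/mol.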